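Start with the groups on the reacting atoms, as drawn: `C=[CH:9][O:2]/[CH:4]=[CH:5]/ON>>C=[CH:9][CH:5](ON)[CH:4]=[O:2]`. A class here gathers steps in which the same bonds change; in this step a carbon-carbon bond forms, a carbon-oxygen bond breaks, a carbon-oxygen single bond becomes a double bond and a carbon-carbon double bond becomes a single bond; its fellow members are steps that start from one molecule, from a public data set, recomputed here. For the class it counts which bonds change and which of them share an atom, nothing else in the molecule; no member has more than 10 non-hydrogen atoms. The reactant is an open chain with O2 as an ether oxygen between two alkene carbons. On one side of O2 stands C9, the inner carbon of a vinyl group whose other end is a terminal methylene. On the other side stands C4, which carries one hydrogen and a double bond to C5. C5 carries one hydrogen and an aminooxy group, bound through its oxygen, and the nitrogen at the end of that group carries two hydrogens. The drawing puts O2 and the aminooxy oxygen trans across the double bond between C4 and C5. No formal charge is drawn on any atom of either molecule. In the step, C9-O2 breaks and C5-C9 forms: the vinyl group leaves O2 and lands on C5. C4-O2 rises to a double bond, and C5-C4 drops to a single bond. At the saddle point the reacting atoms C9, O2, C4 and C5 form a ring of four atoms. The product is an open-chain aldehyde: O2 is now a carbonyl oxygen on C4, and C5 bears the vinyl group, the aminooxy group, the formyl carbon C4 and one hydrogen. Counted from the minimum at the reactant end of the path: electronic energies, gas phase, geometries from B3LYP-D3(BJ)/def2-SVP throughout. This step's barrier is 69.0 kcal/mol at B3LYP/def2-SVP and 68.3 kcal/mol at B3LYP-D3(BJ)/def2-SVP: it moves by -0.7 kcal/mol. Over 82 steps of the class, computed alike, that change has a median of -0.6 kcal/mol; its middle eight tenths run from -1.8 kcal/mol to -0.1 kcal/mol: this step lies inside that span. A median move of -0.6 kcal/mol is less than the scatter around it: the allowance counts for more than the median; for a next step of this class computed alike, add the class's median to its barrier at B3LYP/def2-SVP and allow 1.2 kcal/mol either way for the barrier at B3LYP-D3(BJ)/def2-SVP: in the class itself that held for eight of ten or more of the steps. Two distances for this step: 0.7 kcal/mol between its barriers at B3LYP/def2-SVP and at B3LYP-D3(BJ)/def2-SVP as they stand, 0.1 kcal/mol once the median is added (68.4 kcal/mol): the latter is within the allowance. The 82 steps counted include this step.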